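`C[C:9]1=[CH:8][CH:3]=[CH:6]C1.CCC[CH:4]=[O:7]`

A ring of six atoms, C9, C8, C3, C6, C4 and O7, carries the changes of bonding at the saddle point of the reaction `C[C:9]1=[CH:8][CH:3]=[CH:6]C1.CCC[CH:4]=[O:7]>>CCC[C@@H:4]1[C@H:6]2C[C@:9](C)([CH:8]=[CH:3]2)[O:7]1`. As drawn, from left to right, this step is a hetero-Diels-Alder reaction of a diene with a heterodienophile. The left-hand molecule is a five-membered carbocycle with a methyl group on C9 and a methylene group linking C9 to C6. The right-hand molecule is an aldehyde with a propyl group on C4. C6-C4 and C9-O7 form, C4-O7, C6-C3 and C8-C9 each drop to a single bond, and C3-C8 rises to a double bond. In the product, C6 and C9 are linked three ways: through the methylene carbon, through C3 and C8, and through C4 and O7. The transition state is endo, with the propyl group as the reference group.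

The saddle point and the minima on both sides were optimised at B3LYP-D3(BJ)/def2-SVP, and every other level is a single point on those structures. How high is the barrier at each level? What reaction energy does each give? And how far does each barrier lie from the one at the geometry's own level? Here the level is B3LYP-D3(BJ)/def2-SVP in the gas phase, energies are told in electronic energy and a barrier is measured from the separated molecules, save where something else is named. The calculation finds a barrier of 15.3 kcal/mol at B3LYP-D3(BJ)/def2-SVP in the gas phase, in electronic energy, above the separated molecules. A first single point on the same structures gives a barrier of 21.7 kcal/mol at B3LYP/6-31G(d)//B3LYP-D3(BJ)/def2-SVP in the gas phase, in electronic energy, above the separated molecules. The second returns a barrier of 12.6 kcal/mol at PBE0-D3(BJ)/def2-SVP//B3LYP-D3(BJ)/def2-SVP in the gas phase, in electronic energy, above the separated molecules. The third brings a barrier of 18.2 kcal/mol at M06-2X/6-311+G(d,p)//B3LYP-D3(BJ)/def2-SVP in the gas phase, in electronic energy, above the separated molecules. The fourth yields a barrier of 20.6 kcal/mol at ωB97X-D/def2-TZVP//B3LYP-D3(BJ)/def2-SVP in the gas phase, in electronic energy, above the separated molecules.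

Now the two ends of the step. The geometry's own level assigns this reaction a -9.8 kcal/mol reaction energy at B3LYP-D3(BJ)/def2-SVP in the gas phase, in electronic energy, between the separate, relaxed molecules of the two sides. The first single point gives a -3.2 kcal/mol reaction energy at B3LYP/6-31G(d)//B3LYP-D3(BJ)/def2-SVP in the gas phase, in electronic energy, between the separate, relaxed molecules of the two sides. The second returns a -17.9 kcal/mol reaction energy at PBE0-D3(BJ)/def2-SVP//B3LYP-D3(BJ)/def2-SVP in the gas phase, in electronic energy, between the separate, relaxed molecules of the two sides. The third brings a -12.5 kcal/mol reaction energy at M06-2X/6-311+G(d,p)//B3LYP-D3(BJ)/def2-SVP in the gas phase, in electronic energy, between the separate, relaxed molecules of the two sides. The fourth yields a -9.5 kcal/mol reaction energy at ωB97X-D/def2-TZVP//B3LYP-D3(BJ)/def2-SVP in the gas phase, in electronic energy, between the separate, relaxed molecules of the two sides.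

The shifts in the barrier stand in the same order. For the first single point, going from B3LYP-D3(BJ)/def2-SVP to B3LYP/6-31G(d)//B3LYP-D3(BJ)/def2-SVP, in electronic energy in the gas phase, raises the barrier, counted from the separated molecules, by 6.4 kcal/mol. Next, going from B3LYP-D3(BJ)/def2-SVP to PBE0-D3(BJ)/def2-SVP//B3LYP-D3(BJ)/def2-SVP, in electronic energy in the gas phase, lowers the barrier, counted from the separated molecules, by 2.7 kcal/mol. With the third single point, going from B3LYP-D3(BJ)/def2-SVP to M06-2X/6-311+G(d,p)//B3LYP-D3(BJ)/def2-SVP, in electronic energy in the gas phase, raises the barrier, counted from the separated molecules, by 2.9 kcal/mol. For the fourth, going from B3LYP-D3(BJ)/def2-SVP to ωB97X-D/def2-TZVP//B3LYP-D3(BJ)/def2-SVP, in electronic energy in the gas phase, raises the barrier, counted from the separated molecules, by 5.3 kcal/mol.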